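Take the step as drawn, `CCC/[C:3](C)=[S+:4]/[O-:9].CC[C:2]#[CH:8]>>CCC[C@@:3]1(C)[S:4][O:9][CH:8]=[C:2]1CC`, and look at what sits on the reacting atoms. C3 carries a propyl and a methyl group, and a double bond joins it to S4. S4 bears a formal positive charge and O9 a formal negative one. On the other partner, C2 carries an ethyl group and C8 a hydrogen. What has to change? C3-C2 forms and O9-C8 forms, so a ring closes. The ring in the product holds five atoms: C3, S4, O9, C8 and C2. C3-S4 drops to a single bond, and C2-C8 ends as a double bond.

As drawn, from left to right, this step is a 1,3-dipolar cycloaddition of a sulfine (a thiocarbonyl oxide) to an alkyne.

What would a forecaster expect from the structures alone? The forecaster reasoned that the alkyne carried no activating group and that the frontier orbitals would match only moderately. The forecaster expected a cost at C3 and C2, with two substituted centres meeting. The forecaster thought that lost conjugation across the carbon-sulfur-oxygen unit would cost energy too. The forecaster judged that the barrier would stand a little above that of an activated dipolarophile. For the reaction energy, the forecaster reasoned that a triple bond giving way to a double bond and two new sigma bonds would release a great deal. The forecaster argued that a weak linkage in the ring and the dipole's lost charge delocalisation would pay some of that back.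

So how high is the barrier? Fix the convention before any number: unless something else is named, an energy here is an electronic energy at ωB97M-V/def2-TZVP on geometries from B3LYP-D3(BJ)/def2-SVP in the gas phase, and a barrier is counted from the separated molecules. The calculation arrives at a barrier in electronic energy above the separated molecules at ωB97M-V/def2-TZVP//B3LYP-D3(BJ)/def2-SVP in the gas phase that comes to 26.5 kcal/mol. The blind forecast of 21.0 kcal/mol for the barrier in electronic energy above the separated molecules at ωB97M-V/def2-TZVP//B3LYP-D3(BJ)/def2-SVP in the gas phase was 5.5 kcal/mol too low.

Where does the count start? You can start at the separated molecules or at the complex of the two partners. The second zero brings a barrier in electronic energy above the complex of the two partners at ωB97M-V/def2-TZVP//B3LYP-D3(BJ)/def2-SVP in the gas phase that comes to 29.4 kcal/mol. And how far apart do the two zeros lie at the geometry's own level? Counted from the complex of the two partners the barrier in electronic energy at B3LYP-D3(BJ)/def2-SVP in the gas phase is 5.6 kcal/mol higher than counted from the separated molecules. The depth of the complex is no sharp number here: in a double-zeta basis close partners borrow each other's basis functions, and that lowers both the complex and the transition state by a few kcal/mol against the separated molecules.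

Now keep the geometries and change the method. Here are the values side by side: on the geometries optimised at B3LYP-D3(BJ)/def2-SVP, the saddle point's and those of the minima on both sides, the barrier in electronic energy above the separated molecules in the gas phase comes to 16.6 kcal/mol at B3LYP-D3(BJ)/def2-SVP, 21.8 kcal/mol at M06-2X/6-311+G(d,p), 19.1 kcal/mol at M06-2X/6-31G(d), 23.6 kcal/mol at PBE0-D3(BJ)/def2-TZVP and 26.5 kcal/mol at ωB97M-V/def2-TZVP. What does each shift come to against the geometry's own level? Set against B3LYP-D3(BJ)/def2-SVP, M06-2X/6-31G(d)//B3LYP-D3(BJ)/def2-SVP raises the barrier, counted from the separated molecules, by 2.5 kcal/mol, both in electronic energy in the gas phase. Next, set against B3LYP-D3(BJ)/def2-SVP, M06-2X/6-311+G(d,p)//B3LYP-D3(BJ)/def2-SVP raises the barrier, counted from the separated molecules, by 5.2 kcal/mol, both in electronic energy in the gas phase. Then, set against B3LYP-D3(BJ)/def2-SVP, PBE0-D3(BJ)/def2-TZVP//B3LYP-D3(BJ)/def2-SVP raises the barrier, counted from the separated molecules, by 7.0 kcal/mol, both in electronic energy in the gas phase.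

What happens when you add a medium? Take one solvent with two continuum models: going from the gas phase to a conductor-like polarizable continuum model of toluene at B3LYP-D3(BJ)/def2-SVP, in electronic energy, raises the barrier, counted from the separated molecules, by 1.7 kcal/mol, and going from the gas phase to the SMD (solvation model based on density) continuum model of toluene at B3LYP-D3(BJ)/def2-SVP, in electronic energy, raises the barrier, counted from the separated molecules, by 2.2 kcal/mol. The second solvent gets the same treatment: going from the gas phase to a conductor-like polarizable continuum model of acetonitrile at B3LYP-D3(BJ)/def2-SVP, in electronic energy, raises the barrier, counted from the separated molecules, by 3.0 kcal/mol, and going from the gas phase to the SMD (solvation model based on density) continuum model of acetonitrile at B3LYP-D3(BJ)/def2-SVP, in electronic energy, raises the barrier, counted from the separated molecules, by 3.1 kcal/mol.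

Where does the step lead? The two sides show a reaction energy of -46.3 kcal/mol in electronic energy between the separate, relaxed molecules of the two sides at ωB97M-V/def2-TZVP//B3LYP-D3(BJ)/def2-SVP in the gas phase. The blind forecast of -31.0 kcal/mol for the reaction energy in electronic energy between the separate, relaxed molecules of the two sides at ωB97M-V/def2-TZVP//B3LYP-D3(BJ)/def2-SVP in the gas phase was 15.3 kcal/mol too high. The path ends on a reaction energy of -43.4 kcal/mol in electronic energy between the minima at the two ends of the path at ωB97M-V/def2-TZVP//B3LYP-D3(BJ)/def2-SVP in the gas phase. The geometry's own level gives a reaction energy of -51.9 kcal/mol in electronic energy between the minima at the two ends of the path at B3LYP-D3(BJ)/def2-SVP in the gas phase.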